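What lay open to the forecaster were the structures, the bonds that change, the level, the medium and the question asked; every number of the calculation lay hidden from it. The step as drawn is `CC(=O)c1ccc(/[CH:3]=[S+:9]/[O-:1])cc1.CC(=O)[C:2]#[CH:8]>>CC(=O)c1ccc([C@@H:3]2[S:9][O:1][CH:8]=[C:2]2C(C)=O)cc1`. The step drawn here, read from left to right, is a 1,3-dipolar cycloaddition of a sulfine (a thiocarbonyl oxide) to an alkyne. Partner A is `CC(=O)c1ccc(/[CH:3]=[S+:9]/[O-:1])cc1`, which bears O1, C3 and S9, and partner B is `[CH:8]#[C:2]C(C)=O`, which bears C2 and C8.

In partner A, C3 carries a benzene ring with a para acetyl group and is double-bonded to S9, which in turn bears O1. S9 is drawn with a positive formal charge and O1 with a negative one. In partner B, C2 carries an acetyl group and is triple-bonded to the terminal carbon C8. The new bonds are C3-C2 and O1-C8, and they close a five-membered ring of C3, S9, O1, C8 and C2. In that ring C3-S9 drops to a single bond, and C2 and C8 remain joined by a double bond.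

The forecaster reasoned that the acetyl group on the alkyne would make C8 the electrophilic end. It expected the negatively charged O1 to be drawn to that carbon. The oxygen-carbon contact should then be the more advanced of the two forming bonds, with C3-C2 still quite long. The forecaster assumed that the alkyne would need little distortion, and it reasoned that this should keep the barrier down. It expected a strongly exothermic closure to push the transition state toward the reactant side. The forecaster judged that the need to bring two heavy termini together would keep the saddle point from being truly early, and it concluded that the transition state would be central. The forecaster inferred a length for each forming bond and a figure for the barrier from this picture.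

The optimised saddle point has a single imaginary frequency of 436i cm-1. The path has a single stage. For the carbon-oxygen contact, the structure shows O1-C8 at 1.87 Å at the transition state. The forecast of 2.00 Å for O1-C8 is 0.13 Å longer than the calculated value and counts as a hit. Next comes O1-C8 at 1.34 Å at the product end of the path. The carbon-carbon contact is the other new bond, and the saddle point has C3-C2 at 2.49 Å at the transition state. On this distance, the forecast of 2.32 Å for C3-C2 is 0.17 Å shorter than the calculated value. For the same bond the path ends with C3-C2 at 1.52 Å at the product end of the path.

For what comes now, by bond order is meant the Wiberg bond order in the IAO basis, by charge the IAO charge, at B3LYP-D3(BJ)/def2-SVP. The calculation assigns O1-C8 with a bond order of 0.45 at the transition state and C3-C2 with a bond order of 0.21. The bonds of the original skeletons show C3-S9 with a bond order of 1.35, C2-C8 with a bond order of 2.37 and S9-O1 with a bond order of 1.09. O1-C8 stands at 38% of its change in bond order, and C3-C2 stands at 20% of its change in bond order. On average the two forming bonds stand at 29% of their change in bond order. The same structure has a synchronicity of 0.70 at the transition state. O1-C8 makes up 79% of the stretching of the two forming bonds in the imaginary mode, and C3-C2 makes up 21% of the stretching of the two forming bonds in the imaginary mode. As to the look of the transition state, the blind forecast that the transition state would be central does not hold: the saddle point is early.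

The frontier orbitals of the two partners come next. The gap from the HOMO of partner A to the LUMO of partner B at B3LYP-D3(BJ)/def2-SVP, 4.7 eV, is larger than the gap from the HOMO of partner B to the LUMO of partner A at B3LYP-D3(BJ)/def2-SVP, 4.3 eV. Between the partners, partner A has given up 0.09 e of charge at the transition state, and partner B has taken up 0.09 e of charge at the transition state.

The energies remain. The level is ωB97X-D/def2-TZVP//B3LYP-D3(BJ)/def2-SVP in the gas phase and the energies are given in electronic energy, unless something else is named; a barrier is counted from the separated molecules. For the step as a whole the calculation gives a reaction energy of -57.0 kcal/mol in electronic energy between the separate, relaxed molecules of the two sides at ωB97X-D/def2-TZVP//B3LYP-D3(BJ)/def2-SVP in the gas phase. The partners pay for their new shapes at the saddle point: the electronic distortion energy of partner A at B3LYP-D3(BJ)/def2-SVP in the gas phase, 8.5 kcal/mol, and that of partner B, 8.6 kcal/mol, are about the same. Against this stands an electronic interaction energy of -14.9 kcal/mol between the two distorted partners at the transition state at B3LYP-D3(BJ)/def2-SVP in the gas phase. The climb to the saddle point appears first as a barrier in electronic energy above the separated molecules at B3LYP-D3(BJ)/def2-SVP in the gas phase that comes to 2.3 kcal/mol. The reference count of the climb is a barrier in electronic energy above the separated molecules at ωB97X-D/def2-TZVP//B3LYP-D3(BJ)/def2-SVP in the gas phase that comes to 16.0 kcal/mol. The blind forecast of 13.0 kcal/mol for the barrier in electronic energy above the separated molecules at ωB97X-D/def2-TZVP//B3LYP-D3(BJ)/def2-SVP in the gas phase lies 3.0 kcal/mol under the calculated value.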